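What can be read off the drawings before any number is asked for? The first reactant, `N[CH:3]=[O:8]`, has a carbonyl group made of C3 and O8, and C3 also bears an amino group and a hydrogen. The second reactant, `[H]/N=[CH:7]/[NH:9]N`, has C7 doubly bonded to an imine nitrogen and singly bonded to N9, and N9 in turn bears a hydrogen and a further amino group. The product is one molecule, `[H]/N=[CH:7]/[O:8][CH:3](N)[NH:9]N`. Setting the two sides next to each other gives the list of changes. N9-C3 forms. C7-O8 forms. N9-C7 breaks. C3-O8 drops to a single bond. The four reacting atoms C3, O8, C7 and N9 make up a ring of four at the saddle point.

What would one expect of such a step from the structures alone? The forecaster reasoned that a four-membered arrangement of reacting atoms has poor orbital overlap, so the barrier should be high. It reasoned that the amino group on N9 should make N9 a stronger nucleophile toward C3, and that the imine nitrogen should make C7 electrophilic toward O8. The forecaster thought that contacts between the amino and imine groups would take something off the barrier. On geometry, the forecaster argued that the partial double-bond character between N9 and C7 would have to be given up for O8 to bond to C7, so it expected N9-C7 to be strongly stretched. It expected C7-O8 to stand at about the same length as N9-C7, and it expected the breaking N9-C7 bond to be further along than the forming C7-O8 bond.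

How long are the three bonds at the saddle point? The calculation gives lengths of 1.58 Å for N9-C3 and 1.66 Å for C7-O8 and 1.65 Å for N9-C7 at the transition state. On the forming bond to oxygen: the forecast of 1.90 Å for C7-O8 came out 0.24 Å too long. On the breaking bond: the forecast of 1.92 Å for N9-C7 came out 0.27 Å too long.

Lengths alone do not say how far a bond has come, so what measure is used? Here charges are IAO charges and bond orders are Wiberg bond orders in the IAO basis, at B3LYP-D3(BJ)/def2-SVP on the data set's geometries. By that measure the calculation finds that N9-C3 has made 76% of its change in bond order at the transition state. For the other two bonds, C7-O8 has made 52% of its change in bond order, and N9-C7 has made 43% of its change in bond order. What can be said about the two bonds at N9? The calculation finds that at the transition state, N9-C3 is further along than N9-C7. On the pair that the forecaster compared: the blind forecast that N9-C7 would be further along than C7-O8 at the transition state has the numbers leaning against it: they put C7-O8 ahead, though not by enough on every measure for a firm call. And the old carbonyl bond? The calculation gives a C3-O8 bond order of 1.05 at the transition state. Where does the saddle point stand between the two sides? By the calculation, the three forming and breaking bonds have made 57% of their change in bond order on average, and the transition state is central.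

Only now the energies, and what do they mean? In this text, unless something else is named, an energy here is an electronic energy at B3LYP-D3/TZVP in the gas phase, and a barrier is counted from the separate reactants, each as the data set optimised it on its own. The energies are the RGD1 data set's own, at B3LYP-D3/TZVP; the set assigned the saddle point to this reaction with a trained classifier and reports no path followed from it at a DFT level; bond orders and charges are ours, at B3LYP-D3(BJ)/def2-SVP on the data set's geometries. How high is the climb? The calculation gives a 52.8 kcal/mol barrier in electronic energy at B3LYP-D3/TZVP in the gas phase (above the separate reactants, each as the data set optimised it on its own). Against this number, the blind forecast of 40.0 kcal/mol for the barrier in electronic energy at B3LYP-D3/TZVP in the gas phase (above the separate reactants, each as the data set optimised it on its own) came out 12.8 kcal/mol too low. How do the two sides compare? The calculation gives a reaction energy of 5.6 kcal/mol in electronic energy at B3LYP-D3/TZVP in the gas phase (between the molecules of the two sides, each as the data set optimised it on its own). And the way back? For the back reaction the calculation gives a reverse barrier of 47.2 kcal/mol in electronic energy at B3LYP-D3/TZVP in the gas phase (above the product as the data set optimised it on its own).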